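A: Start with what is drawn. In `C[N:1]([CH:8]=[O:4])[SiH:3](C)C`, N1 carries a methyl group, Si3 and C8. Si3 carries a hydrogen and two methyl groups. C8 carries a double-bonded O4 and a hydrogen.

B: And the second member?

A: `COC[C:8](=[O:4])[N:1](C)[SiH:3](C)C` has the same atoms around N1 and Si3. The one change is on C8, where a methoxymethyl group stands in place of the hydrogen.

B: How close is that to the reacting atoms?

A: C8 is bonded to N1 and to O4, the two atoms between which Si3 moves. Here is the step for the hydrogen member: `C[N:1]([CH:8]=[O:4])[SiH:3](C)C>>C/[N:1]=[CH:8]/[O:4][SiH:3](C)C`. Si3-O4 forms and Si3-N1 breaks. N1-C8 gains double-bond character and C8-O4 drops to a single bond.

B: What would someone expect with only these structures in hand?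

A: The forecaster reasoned that the methoxymethyl group would withdraw mildly through the bonds. It expected this to leave the lone pair on N1 less delocalized and Si3-N1 slightly looser, but it was mistaken about the effect on the lone pair, which such withdrawal tends to draw further into the carbonyl group. It thought that the ether oxygen could also reach the silicon at the transition state and support it. The added group should bring a small penalty near O4, but the forecaster judged that penalty to be outweighed. The forecaster concluded that the methoxymethyl member would have the lower barrier, and it also guessed a size for the gap.

B: The barriers, then.

A: Energies are given in electronic energy at ωB97M-V/def2-TZVP//B3LYP-D3(BJ)/def2-SVP in the gas phase, unless something else is named, and a barrier is counted from the reactant at its lowest located minimum. The blind forecast that the methoxymethyl member would have the lower barrier holds: the barrier in electronic energy above the reactant at its lowest located minimum at ωB97M-V/def2-TZVP//B3LYP-D3(BJ)/def2-SVP in the gas phase for the methoxymethyl member, 15.7 kcal/mol, is lower than that for the hydrogen member, 17.6 kcal/mol. On the size of the gap, the blind forecast of 1.5 kcal/mol for the gap by which the methoxymethyl member would lie below the other, both barriers taken in electronic energy above the reactant at its lowest located minimum at ωB97M-V/def2-TZVP//B3LYP-D3(BJ)/def2-SVP in the gas phase, came out 0.4 kcal/mol too small, which counts as a hit.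

B: And as one difference between the members?

A: The barrier in electronic energy above the reactant at its lowest located minimum at ωB97M-V/def2-TZVP//B3LYP-D3(BJ)/def2-SVP in the gas phase of the methoxymethyl member lies 1.9 kcal/mol below that of the hydrogen member.

B: Now each transition state. The change stands on C8, so Si3-N1 and Si3-O4 are the bonds to ask about, one and then the other. How far has each come in each member?

A: The bond orders are of Wiberg's kind, in the IAO basis, at B3LYP-D3(BJ)/def2-SVP. The two members are about the same in the mean share of their change in bond order that the two forming and breaking bonds have made, the share of its change in bond order that Si3-O4 has made, the share of its change in bond order that Si3-N1 has made and the synchronicity, all at the transition state.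

B: Where on the path does each saddle point stand?

A: The transition state is central in both members.

B: And the far end of the step?

A: The products are `C/[N:1]=[CH:8]/[O:4][SiH:3](C)C` and `C/[N:1]=[C:8](\COC)[O:4][SiH:3](C)C`, each with Si3 on O4 and a double bond between N1 and C8. Setting these products beside their reactants, the reaction energy in electronic energy between the separate, relaxed molecules of the two sides at ωB97M-V/def2-TZVP//B3LYP-D3(BJ)/def2-SVP in the gas phase for the methoxymethyl member, 4.3 kcal/mol, is higher than that for the hydrogen member, 2.5 kcal/mol.

B: Is there a second pair of barriers to set beside the first?

A: There is: the barrier in electronic energy above the reactant at its lowest located minimum at B3LYP-D3(BJ)/def2-SVP in the gas phase for the hydrogen member, 20.0 kcal/mol, is higher than that for the methoxymethyl member, 17.2 kcal/mol.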